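Start with the left side of `CCO[C@H:7]1[C:8](=O)[C:2](C)=[C:5]1C>>CCO/[CH:7]=[C:5](/C)[C:2](C)=[C:8]=O` and go round the ring. C7 carries an ethoxy group and one hydrogen, and it is the one stereocentre in the molecule. Its neighbour C8 is the ketone carbon, with nothing on it but the oxygen. Next come C2 and C5, which share the ring double bond and carry one methyl group each. C5 is bonded back to C7, so the ring has four carbons.

Now read across to the right side. Every atom is still there, and every group sits on the carbon that held it in the ring: the ethoxy group on C7, the methyl groups on C2 and C5, the oxygen on C8. The two molecules are isomers, and the ring has gone.

The bond that goes is C8-C7, the ring bond opposite the double bond, between the ketone carbon and the carbon with the ethoxy group. C8-C7 breaks, and no new bond forms between atoms that were apart. The other three ring bonds all stay, and each of them changes its order. C8-C2 rises to a double bond, so C8 now holds two double bonds, one to oxygen and one to C2, and that makes a ketene. C5-C7 rises to a double bond, and C2-C5 drops to a single bond. From the ethoxy end, the chain now reads C7 double to C5, single to C2, double to C8, double to oxygen. C7 is a stereocentre no longer: it is an alkene carbon with its hydrogen and its ethoxy group. A ring ketone has become an open chain with an enol ether at one end and a ketene at the other.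

What does this ring opening cost?

No structure was relaxed in a solvent: each number there rests on single points at the gas-phase geometries and is set against the gas phase; energies are electronic, at B3LYP-D3(BJ)/def2-SVP, the barrier counted from the minimum at the reactant end of the path; 0.5 kcal/mol or less counts as about the same. For this ring opening the calculation gives a barrier of 35.3 kcal/mol in the gas phase. Acetonitrile raises the barrier by 1.0 kcal/mol in the conductor-like model and raises it by 1.4 kcal/mol in SMD. Toluene raises the barrier by 0.5 kcal/mol in the conductor-like model and raises it by 1.1 kcal/mol in SMD: the first counts as about the same as in the gas phase. Between the two solvents in the conductor-like model the barrier differs by 0.5 kcal/mol, which counts as about the same. Charges are IAO charges. The labelled atoms are C2, C5, C7 and C8, the carbons of the ring as drawn, and at them C8-C7 breaks, C8-C2 and C5-C7 rise to double bonds, and C2-C5 drops to a single bond. The labelled atoms bear about as much charge, whatever its sign, at the transition state as at the reactant end of the path. Of every 100 steps computed alike whose labelled atoms bear about as much charge, signs aside, at the transition state, acetonitrile in the conductor-like model lowers the barrier in 48, leaves it about the same in 35 and raises it in 17: this step is one of the 17 with the higher barrier; in SMD acetonitrile raises this step's barrier.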